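On the board goes our opening arrow: `C/[C:2]([C:5](N)=[CH2:6])=[C:4](\C)N>>C[C:2]1=[C:5](N)[CH2:6][C:4]1(C)N`. We call it the first reaction, and we start with its named atoms. C2 is an inner carbon of a diene; it carries a methyl group and stands between C4 and C5. C4 is the outer carbon at one terminus of that diene, and it bears a methyl group and an amino group. C5 is the other inner carbon, with an amino group of its own. C6 is the other terminus, a methylene end. Read along the chain, the molecule runs C6, C5, C2, C4, with double bonds at C5-C6 and C2-C4 and a single bond at C2-C5 between them. The two methyl groups and the two amino groups are carried across the arrow unchanged. Counting bonds to hydrogen off the drawing, we find six in the methyl groups, four in the amino groups and two at the methylene end, twelve in all.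

Now the right-hand side. C4-C6 forms, and that new bond joins the two termini of the diene. C2-C4 drops to a single bond. C5-C6 drops to a single bond. C2-C5 rises to a double bond. So the chain closes on itself: C2, C5, C6 and C4 make a four-membered ring of carbon, a cyclobutene. C4 now holds C2, C6, its methyl group and its amino group. C6 is a ring methylene between C4 and C5. The amino group on C5 stays on the double bond, while the amino group on C4 now stands on a saturated carbon. What is there at the end that was not there at the start is a ring, and the two double bonds of the diene have become one. At the saddle point of the first reaction the reacting atoms form a ring of four atoms.

Next to it we draw `C=C(O[C:8](C)=[O:12])[CH:3](C)[OH:1]>>C=C(O[CH:8](C)[OH:12])[C:3](C)=[O:1]`. We call it the second reaction, and again the named atoms come in turn. C3 is a carbinol carbon: it carries a methyl group, the hydrogen H3 and the oxygen O1, and it is attached to the inner carbon of a terminal double bond. O1 is the oxygen of the hydroxy group, and H1 is its hydrogen. C8 is the carbonyl carbon of an acetate group, bonded to a methyl group, to O12 and to the link oxygen that joins it to that same inner carbon. O12 is the carbonyl oxygen. The molecule is at once a secondary alcohol and an enol ester, with the carbinol carbon and the link oxygen on one carbon of the alkene. Counting again, we find two bonds to hydrogen at the methylene end, six in the two methyl groups, plus H3 and H1, ten in all.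

Across the arrow two hydrogens move. C3-H3 breaks and O1-H1 breaks. C8-H3 forms and O12-H1 forms. C3-O1 rises to a double bond, and C8-O12 drops to a single bond. H3 passes from carbon to carbon, and H1 passes from oxygen to oxygen. At the right-hand end C3 is a ketone carbon with O1 as its carbonyl oxygen, and C8 is a hemiacetal carbon carrying the former H3, its methyl group, the link oxygen and a hydroxy group made of O12 and the former H1. The alcohol has become a ketone and the ester a hemiacetal, while the terminal double bond and the link oxygen stay untouched. At the saddle point of the second reaction the reacting atoms form a ring of six atoms, and no ring is drawn at either end of the arrow.

Now we lay the two drawings side by side. Each has a methylene end on a double bond at the start and two methyl groups. The diene bears two amino groups and no oxygen; the alcohol bears three oxygens and no nitrogen. The first reaction closes a ring and makes one new bond between carbons. The second reaction keeps its open chain and trades one carbon-oxygen double bond for another. Reading down the changing bonds of both reactions, in the second reaction a hydrogen is among the atoms whose bonds form or break, in the first reaction none is; both start from one molecule and end as one.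

Each arrow stands for one step, from a reactant through a saddle point to a product. Each barrier is counted from the minimum at the reactant end of the path; all stand at ωB97M-V/def2-TZVP on geometries from B3LYP-D3(BJ)/def2-SVP in the gas phase. Temperature 298.15 K; zero-point and thermal terms from a frequency calculation at B3LYP-D3(BJ)/def2-SVP. From electronic energy to free energy, the first reaction's barrier in kcal/mol reads 48.5 (electronic energy), 47.0 (zero-point energy added), 46.7 (enthalpy), 47.7 (free energy, harmonic, 1 atm), 47.4 (free energy, low modes after Grimme, 1 M). For the second reaction, in kcal/mol: 50.8 in electronic energy, 46.4 with zero-point energy, 45.7 as an enthalpy, 48.0 as a free energy (harmonic, 1 atm), 47.3 as a free energy (low modes after Grimme, 1 M).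

At the tail of each arrow stands one molecule. From 1 atm to 1 M neither free-energy barrier moves: in each reaction one species becomes one saddle point. Apart from the standard state, the last step moves the first reaction's barrier by about -0.3 and the second's by about -0.6 kcal/mol: the low modes' treatment after Grimme.

In electronic energy the second reaction's barrier is the higher by 2.3 kcal/mol; in free energy (low modes after Grimme, 1 M) the two lie within 1.0 kcal/mol of each other: the gap has closed to within that mark. Step by step, the first reaction's barrier less the second's changes by +2.9 with zero-point energy, by +0.4 on the way to enthalpy, by -1.3 on the way to free energy and by +0.4 kcal/mol in the last step: together +2.4 kcal/mol, from -2.3 kcal/mol in electronic energy to +0.1 kcal/mol in free energy (low modes after Grimme, 1 M); a plus raises the first reaction's barrier against the second's. No other step moves the gap as far as zero-point energy does; in 74 of every 100 pairs of this kind computed alike in which one step leads at all, the same step leads; zero-point energy and the step to free energy pull against each other. Zero-point energy shifts the second reaction's barrier by -4.4 and the first reaction's by -1.5 kcal/mol; 2.9 kcal/mol lies between the two steps, and the lower one is the second reaction's.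

The bond C3-H3 sits on the carbinol carbon, next to the carbon of the double bond that carries the ester oxygen. The first reaction has twelve modes above 2,500 cm-1 in the reactant and twelve at the saddle point; the second has ten and eight; in both the first count equals the number of bonds to hydrogen atoms; the second reaction has two such modes fewer at its saddle point and two bonds to hydrogen that break, C3-H3 and O1-H1; the first reaction has none fewer and none that breaks. Both drawings carry methyl groups whose hydrogens stay put, and we sort stretches of bonds to hydrogen from everything else: of the two zero-point steps the modes above 2,500 cm-1 give -0.6 in the first reaction and -9.6 kcal/mol in the second, 9.0 kcal/mol apart, the lower in the second reaction; all other modes together give -0.9 in the first and +5.2 kcal/mol in the second. On our board the diene keeps every hydrogen on its atom and the alcohol hands two hydrogens across, and in our pair the zero-point step is the lower where a hydrogen is among the atoms whose bonds form or break, as in 79 of 100 pairs of this kind. The modes above 2,500 cm-1 are the stretches of the bonds to hydrogen; in the second reaction the two bonds to hydrogen that break have no such stretch at the saddle point, and these stretches' zero-point energy comes off the barrier; all other modes together take back 6.1 kcal/mol of the 9.0 kcal/mol that the modes above 2,500 cm-1 put between the two barriers.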